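The question is what the two sides of the step `C1CC12[CH:1]=[CH:2][CH:7]=[CH:5]2.C[C:4](c1ccco1)=[S:9]>>C[C@:4]1(c2ccco2)[C@@H:1]2C3(CC3)[C@@H:5]([CH:7]=[CH:2]2)[S:9]1` are made of and which bonds differ between them. In `[CH:2]1=[CH:1]C2([CH:5]=[CH:7]1)CC2`, a five-membered carbon ring with two double bonds, the end carbons of the diene, C1 and C5, each stand next to the ring's saturated carbon, and that carbon is also a member of a cyclopropane ring. In `C[C:4](=[S:9])c1ccco1` the carbon C4 carries a methyl group and a furan ring, joined through the furan carbon next to the ring oxygen, and its double bond runs to the sulfur S9. As drawn, from left to right, this step is a hetero-Diels-Alder reaction of a diene with a thiocarbonyl compound. The diene supplies the four carbons C1, C2, C7 and C5, and the thiocarbonyl group supplies the two atoms C4 and S9. On the product side, `C[C@@:4]1(c2ccco2)[S:9][C@@H:5]2[CH:7]=[CH:2][C@H:1]1C21CC1`, two bonds are new: C1-C4 forms between one diene end and the thiocarbonyl carbon, and C5-S9 forms between the other diene end and the sulfur. C4-S9 drops to a single bond. C1-C2 drops to a single bond and C7-C5 drops to a single bond, while C2-C7 rises to a double bond. The new six-membered ring runs through C1, C2, C7, C5, S9 and C4, and the carbon bearing the cyclopropane ring bridges C1 and C5 across it. The drawing gives C1, C4 and C5 a defined configuration, and each of the three is a stereocentre that the reactants lack. A single level serves throughout, B3LYP-D3(BJ)/def2-SVP in the gas phase, for geometries and harmonic frequencies too; for both reaction energies the reactant side's energy is taken off the product side's: a difference between the separate, relaxed molecules of the two sides; the class is one in which two molecules become one; 298.15 K, every species an ideal gas at 1 atm; the entropy term means minus the temperature times the entropy of the product side less that of the reactant side, so lost entropy shows as a plus. The correction of this step is +17.2 kcal/mol: its reaction energy is -16.3 kcal/mol in electronic energy and 0.9 kcal/mol in free energy. One molecule is left where two moved and turned freely, their lost motion now vibration: the entropy term alone comes to +14.9 kcal/mol; beside the entropy term stands +2.3 kcal/mol of zero-point energy and thermal enthalpy. Whatever the class, over 30,148 computed steps in which two molecules become one, the largest with 28 non-hydrogen atoms, the median of the corrections is +18.1 kcal/mol and four in five fall between +16.0 kcal/mol and +19.8 kcal/mol; for a step whose class is not counted, that gives the rule by the count of molecules: electronic reaction energy plus 18.1 kcal/mol, margin 2.1 kcal/mol. The margin is too narrow for some kinds of joining, though, whose correction is only about 15 kcal/mol. Among 160 counted steps of this class the median correction is +17.9 kcal/mol; +16.9 kcal/mol to +18.9 kcal/mol holds four in five; the step told here stands inside that range. On a further step of the class the estimate of the reaction energy in free energy is its electronic reaction energy plus 17.9 kcal/mol, with a margin of 1.0 kcal/mol (how far that range reaches from its median: at least four in five of the counted steps stay within that margin); a margin here is on the correction alone, not on the reaction energy's own accuracy. The rule by the count of molecules, worked on this step, gives 1.8 kcal/mol where the calculation has 0.9 kcal/mol: 0.9 kcal/mol apart, inside that rule's margin of 2.1 kcal/mol. With the class known, -16.3 kcal/mol plus 17.9 kcal/mol comes to 1.6 kcal/mol, which leaves 0.7 kcal/mol to the computed 0.9 kcal/mol, inside the class's margin of 1.0 kcal/mol; here the class's rule comes nearer. With the geometries unchanged, a better level, ωB97M-V/def2-TZVP, gives this step an electronic reaction energy of -22.0 kcal/mol. In free energy that makes -4.8 kcal/mol, which is downhill, not uphill.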